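`O=[N+:4]([O-])[C:7](c1ccoc1)(c1ccoc1)[C:8](=[O:6])[O-:3]`

C7 carries four groups: two furan rings, a nitro group through N4 and a carboxylate group through C8. C8 holds O6 and O3, and the formal negative charge of the carboxylate group is drawn on O3. N4 bears a formal positive charge, with one of its oxygens drawn with a double bond and the other with a negative charge. The reaction as drawn is `O=[N+:4]([O-])[C:7](c1ccoc1)(c1ccoc1)[C:8](=[O:6])[O-:3]>>[O:6]=[C:8]=[O:3].[O-][N+:4]([O-])=[C:7](c1ccoc1)c1ccoc1`. The step drawn here, read from left to right, is a loss of carbon dioxide from a nitroacetate anion.

One bond breaks in the drawing, C8-C7. O3-C8 rises to a double bond in the carbon dioxide on the right. C7-N4 rises to a double bond in the second product, where N4 carries two negatively charged oxygens and C7 keeps both furan rings.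

Two matters stay open at this point. How high does the saddle point of this step stand above the anion, and which number does the word barrier refer to once the method of calculation changes? How do the two ends of the path lie relative to each other?

One convention comes with the energies: the level is ωB97M-V/def2-TZVP//B3LYP-D3(BJ)/ma-def2-SVP (with p functions on hydrogen) in a conductor-like polarizable continuum model of water, the energies are given in electronic energy and a barrier is counted from the reactant at its lowest located minimum, unless something else is named; the geometries were optimised in that medium too. The step faces a barrier of 13.3 kcal/mol above the reactant at its lowest located minimum, in electronic energy at ωB97M-V/def2-TZVP//B3LYP-D3(BJ)/ma-def2-SVP (with p functions on hydrogen) in a conductor-like polarizable continuum model of water.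

That value belongs to one method, and the same saddle point can be evaluated with others. One set of structures, the saddle point and the minima on both sides as optimised at B3LYP-D3(BJ)/ma-def2-SVP (with p functions on hydrogen), gives a barrier in electronic energy above the reactant at its lowest located minimum in a conductor-like polarizable continuum model of water of 8.4 kcal/mol at B3LYP-D3(BJ)/ma-def2-SVP (with p functions on hydrogen), 11.6 kcal/mol at M06-2X/def2-TZVP, 9.5 kcal/mol at PBE0-D3(BJ)/def2-TZVP, 11.8 kcal/mol at ωB97X-D/def2-TZVP and 13.3 kcal/mol at ωB97M-V/def2-TZVP.

Where does the step lead? The step shows a reaction energy of -2.2 kcal/mol between the minima at the two ends of the path, in electronic energy at B3LYP-D3(BJ)/ma-def2-SVP (with p functions on hydrogen) in a conductor-like polarizable continuum model of water. The step has a reaction energy of 1.6 kcal/mol between the minima at the two ends of the path, in electronic energy at ωB97M-V/def2-TZVP//B3LYP-D3(BJ)/ma-def2-SVP (with p functions on hydrogen) in a conductor-like polarizable continuum model of water.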